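The bonds at issue in `C[C:8]1=[CH:6][CH2:3][C:11](c2ccccc2Cl)=[CH:10][CH2:1]1>>C[c:8]1[cH:6][cH:3][c:11](-c2ccccc2Cl)[cH:10][cH:1]1.[H][H]` are H3-C3, C1-H1 and H3-H1. H3-C3 and C1-H1 break, and H3-H1 forms. Both hydrogens leave the same ring, from carbons that face each other across it. The ring has six carbons, with a methyl group on C8 and a chlorophenyl group on C11. C3-C6, C3-C11, C8-C1 and C1-C10 gain double-bond character.

The step drawn here, read from left to right, is a loss of dihydrogen from a cyclohexa-1,4-diene to an arene.

How high is the saddle point of this step, and what happens to that figure when the kind of energy is changed, or the method behind it? A starting convention comes first. Energies are given in electronic energy at ωB97M-V/def2-TZVP//B3LYP-D3(BJ)/def2-SVP in the gas phase, unless something else is named, and a barrier is counted from the reactant at its lowest located minimum. On that footing, the step carries a barrier in electronic energy above the reactant at its lowest located minimum at ωB97M-V/def2-TZVP//B3LYP-D3(BJ)/def2-SVP in the gas phase that comes to 50.4 kcal/mol.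

What does vibration do to this figure? Zero-point energy is the vibrational energy that a molecule keeps even at absolute zero. Once it is counted, the step has a barrier in electronic energy with zero-point energy above the reactant at its lowest located minimum at ωB97M-V/def2-TZVP//B3LYP-D3(BJ)/def2-SVP in the gas phase that comes to 45.9 kcal/mol.

What comes of the thermal terms? For enthalpy, the calculation arrives at a barrier in enthalpy above the reactant at its lowest located minimum at ωB97M-V/def2-TZVP//B3LYP-D3(BJ)/def2-SVP in the gas phase that comes to 45.5 kcal/mol. Free energy in its harmonic form brings a barrier in free energy (harmonic, 1 atm) above the reactant at its lowest located minimum at ωB97M-V/def2-TZVP//B3LYP-D3(BJ)/def2-SVP in the gas phase that comes to 46.6 kcal/mol.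

Where does the treatment of the low modes place it? Here the step shows a barrier in free energy (low modes after Grimme, 1 atm) above the reactant at its lowest located minimum at ωB97M-V/def2-TZVP//B3LYP-D3(BJ)/def2-SVP in the gas phase that comes to 46.4 kcal/mol.

And the standard state? The harmonic treatment now gives a barrier in free energy (harmonic, 1 M) above the reactant at its lowest located minimum at ωB97M-V/def2-TZVP//B3LYP-D3(BJ)/def2-SVP in the gas phase that comes to 46.6 kcal/mol. With the low modes treated as before, the step has a barrier in free energy (low modes after Grimme, 1 M) above the reactant at its lowest located minimum at ωB97M-V/def2-TZVP//B3LYP-D3(BJ)/def2-SVP in the gas phase that comes to 46.4 kcal/mol.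

What happens when the structures stay as they are and only the method for the energy changes? Keeping the structures of the saddle point and of the minima on both sides as B3LYP-D3(BJ)/def2-SVP gave them, the barrier in electronic energy above the reactant at its lowest located minimum in the gas phase is 46.3 kcal/mol at B3LYP-D3(BJ)/def2-SVP, 51.6 kcal/mol at B3LYP/6-31G(d), 46.9 kcal/mol at B3LYP-D3(BJ)/def2-TZVP, 52.1 kcal/mol at M06-2X/6-31G(d) and 50.4 kcal/mol at ωB97M-V/def2-TZVP.

How does each new method stand against the one that made the geometries? For the first pairing, going from B3LYP-D3(BJ)/def2-SVP to B3LYP/6-31G(d)//B3LYP-D3(BJ)/def2-SVP, in electronic energy in the gas phase, raises the barrier, counted from the reactant at its lowest located minimum, by 5.3 kcal/mol. For the second pairing, going from B3LYP-D3(BJ)/def2-SVP to B3LYP-D3(BJ)/def2-TZVP//B3LYP-D3(BJ)/def2-SVP, in electronic energy in the gas phase, moves the barrier, counted from the reactant at its lowest located minimum, by 0.6 kcal/mol, which counts as about the same. For the third pairing, going from B3LYP-D3(BJ)/def2-SVP to M06-2X/6-31G(d)//B3LYP-D3(BJ)/def2-SVP, in electronic energy in the gas phase, raises the barrier, counted from the reactant at its lowest located minimum, by 5.8 kcal/mol.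

Where does the step lead, once the arene and dihydrogen stand at the far end of the path?

The path ends with a 1.5 kcal/mol reaction energy in electronic energy between the minima at the two ends of the path at ωB97M-V/def2-TZVP//B3LYP-D3(BJ)/def2-SVP in the gas phase. It also shows a -1.8 kcal/mol reaction energy in electronic energy between the minima at the two ends of the path at B3LYP-D3(BJ)/def2-SVP in the gas phase.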